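A: Seeing `C[CH:2]1NC[CH:7]([OH:1])[O:9][CH:5]1O` beside `O[CH:5]=[O:9]` and `C[CH2:2]NC[CH:7]=[O:1]`, the forecaster pictured one closed loop of six atoms in which three electron pairs shift. It reasoned that no separation of charge would be needed.

B: What do the drawn structures themselves demand?

A: H1 sits on O1 in the reactant and on C2 in the product. C2-H1 forms and O1-H1 breaks. In the ring, C7-O9 breaks and C5-C2 breaks. In the products C7 and O1 share a double bond, as do C5 and O9. One molecule becomes two.

B: How did the forecaster argue toward a barrier?

A: The forecaster thought that the hydroxyl group on C5 would stabilise that carbon as it leaves as a carbonyl. It reasoned that C7 would give up O9 comfortably while keeping O1. The forecaster mistakenly assumed that the methyl group on C2 would help a carbon of briefly anionic character, whereas an alkyl group usually destabilises such a carbon. The forecaster argued that three bonds would stretch at once with only weak compensation from the two forming carbonyls, so it expected a barrier of the kind it associated with thermal fragmentations of the retro-ene type.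

B: And the geometry?

A: The forecaster judged the hydrogen transfer from oxygen to carbon to be the most demanding part. It expected the bond from H1 to O1 to be well stretched and the bond from H1 to C2 to be still long. The forecaster reasoned that the energy change between the two sides would be small, so it expected a central transition state.

B: Then the saddle point. What does the loop look like?

A: The reacting atoms form a ring of six, and the calculation gives lengths of 1.40 Å for C2-H1 and 1.22 Å for O1-H1 and 1.68 Å for C7-O9 and 2.25 Å for C5-C2 at the transition state.

B: Lengths alone leave open how far each bond has changed. On what scale is that counted?

A: For that, the charges are IAO charges and the bond orders are of Wiberg's kind, in the IAO basis, at B3LYP-D3(BJ)/def2-SVP on the data set's geometries. On the hydrogen: C2-H1 has made 41% of its change in bond order at the transition state, and O1-H1 has made 47% of its change in bond order. On the two ring bonds: C7-O9 has made 38% of its change in bond order, and C5-C2 has made 63% of its change in bond order.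

B: How do the heavy-atom bonds stand against each other?

A: At the transition state, C7-O9 is less advanced than C5-C2. For the whole loop, on average the four forming and breaking bonds stand at 47% of their change in bond order at the transition state, and the calculation gives a synchronicity of 0.89 at the transition state.

B: Does C2 carry negative charge there?

A: The calculation gives C2 with a charge of -0.20 e at the transition state, next to C5 with a charge of 0.37 e.

B: Now the energies. Under which convention?

A: Here the level is B3LYP-D3/TZVP in the gas phase and the energies are given in electronic energy, unless something else is named; a barrier is counted from the reactant as the data set optimised it on its own. The energies are the RGD1 data set's own, at B3LYP-D3/TZVP; the set assigned the saddle point to this reaction with a trained classifier and reports no path followed from it at a DFT level; bond orders and charges are ours, at B3LYP-D3(BJ)/def2-SVP on the data set's geometries.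

B: How high is the saddle point?

A: The calculation gives a 77.7 kcal/mol barrier in electronic energy at B3LYP-D3/TZVP in the gas phase (above the reactant as the data set optimised it on its own).

B: And the two sides against each other?

A: The calculation gives a reaction energy of 10.3 kcal/mol in electronic energy at B3LYP-D3/TZVP in the gas phase (between the molecules of the two sides, each as the data set optimised it on its own). For the way back it gives a reverse barrier of 67.4 kcal/mol in electronic energy at B3LYP-D3/TZVP in the gas phase (above the separate products, each as the data set optimised it on its own).

B: Take the items one at a time. The barrier?

A: On the barrier: the blind forecast of 45.0 kcal/mol for the barrier in electronic energy at B3LYP-D3/TZVP in the gas phase (above the reactant as the data set optimised it on its own) was 32.7 kcal/mol too low.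

B: The place of the transition state?

A: On that: the blind forecast that the transition state would be central holds: this is a central transition state.

B: The two bonds to H1?

A: On the forming bond: the blind forecast of 1.45 Å for C2-H1 at the transition state was 0.05 Å too long, which counts as a hit. On the breaking bond: the forecast of 1.25 Å for O1-H1 was 0.03 Å too long, which counts as a hit.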